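`C[S-:7].Cc1ccc([CH2:4][Br:2])cc1`

To the forecaster, the two drawn structures showed at once a substitution at a benzylic carbon by a sulfur anion. The facts of the drawing are these. One molecule is a methyl group on a sulfur atom that carries a formal negative charge. The other is a benzene ring with a methyl group at one position and a bromomethyl group opposite to it. In the products the sulfur is bonded to the benzylic carbon and bromide stands alone, so S7-C4 forms and C4-Br2 breaks. In the names used from here on, partner A is `C[S-:7]`, which bears S7, and partner B is `Cc1ccc([CH2:4][Br:2])cc1`, which bears Br2 and C4.

The forecaster reasoned that a soft, polarisable sulfur nucleophile would suit a soft electrophilic carbon, and that the attack should therefore cost little. It thought that bromide would leave readily from a long and weak bond. The forecaster argued that the ring would conjugate with the orbital developing on the central carbon, and that the methyl group on the ring should add some further stabilisation. It reasoned that a polar medium would stabilise the charged reactant and so push the barrier up, but that counting from the complex of the two partners should keep it small. For the geometry, the forecaster pictured both partial bonds as stretched by an equal amount beyond their normal lengths. It concluded that the transition state would be central.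

The optimised structures come next, beginning with the bond to the leaving group. The calculation has C4-Br2 at 2.03 Å at the reactant end of the path. The same bond then appears as C4-Br2 at 2.33 Å at the transition state. On this distance, the forecast of 2.45 Å for C4-Br2 was 0.12 Å too long, which counts as a hit. The approach of the sulfur is described by S7-C4 at 2.95 Å, to be set beside S7-C4 at 1.84 Å at the product end of the path. The blind forecast of 2.35 Å for S7-C4 at the transition state was 0.60 Å too short.

Distances alone leave open how much bonding has changed, and a convention is needed for that question: by bond order is meant the Wiberg bond order in the IAO basis, by charge the IAO charge, at B3LYP-D3(BJ)/ma-def2-SVP (with p functions on hydrogen). The saddle point shows an S7-C4 bond order of 0.20 at the transition state and a C4-Br2 bond order of 0.57. Expressed as progress, S7-C4 has made 20% of its change in bond order, and C4-Br2 has made 36% of its change in bond order. As a single figure, the two forming and breaking bonds have made 28% of their change in bond order on average. The charges tell where the electrons go. Sulfur carries -0.91 e on S7 at the reactant end of the path and -0.72 e on S7 at the transition state. Bromine carries -0.17 e on Br2 at the reactant end of the path and -0.49 e on Br2 at the transition state. Counted over the whole molecule, partner A has given up 0.20 e of charge at the transition state. The direction of this transfer can be set against the frontier orbitals, where the gap from the HOMO of partner A to the LUMO of partner B at B3LYP-D3(BJ)/ma-def2-SVP (with p functions on hydrogen), 3.4 eV, is smaller than the gap from the HOMO of partner B to the LUMO of partner A at B3LYP-D3(BJ)/ma-def2-SVP (with p functions on hydrogen), 7.4 eV. Regarding the place of the saddle point along the path, the blind forecast that the transition state would be central does not hold: the saddle point is early.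

The energies remain, and they need their convention: unless something else is named, an energy here is an electronic energy at M06-2X/def2-TZVP on geometries from B3LYP-D3(BJ)/ma-def2-SVP (with p functions on hydrogen) in a conductor-like polarizable continuum model of acetonitrile, and a barrier is counted from the complex of the two partners; the geometries were optimised in that medium too. From one minimum to the other the calculation finds a -39.6 kcal/mol reaction energy in electronic energy between the minima at the two ends of the path at M06-2X/def2-TZVP//B3LYP-D3(BJ)/ma-def2-SVP (with p functions on hydrogen) in a conductor-like polarizable continuum model of acetonitrile. The climb to the saddle point is a barrier in electronic energy above the complex of the two partners at M06-2X/def2-TZVP//B3LYP-D3(BJ)/ma-def2-SVP (with p functions on hydrogen) in a conductor-like polarizable continuum model of acetonitrile that comes to 6.8 kcal/mol. Against that value, the blind forecast of 10.0 kcal/mol for the barrier in electronic energy above the complex of the two partners at M06-2X/def2-TZVP//B3LYP-D3(BJ)/ma-def2-SVP (with p functions on hydrogen) in a conductor-like polarizable continuum model of acetonitrile was 3.2 kcal/mol too high.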